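Let us begin with what the forecaster could see and what it could not. It saw the drawn structures, the list of bonds that change, and the question. It saw no number. You can put yourself in the same seat. The reactant is `[CH3:8][C@H:1]1OC[C@H:5]1[OH:9]`, a four-membered ring holding one oxygen, with a methyl group on C1 and a hydroxyl group on the neighbouring ring carbon C5. With labels it is `C1O[C@H:1]([CH3:8])[C@@H:5]1[OH:9]`. The products are `C=COCC=O` and `[H][H]`.

What has to change between these drawings? C8-H8 breaks at the methyl group, O9-H9 breaks at the hydroxyl group, and the ring bond C1-C5 breaks. H8-H9 forms. C8-C1 rises to a double bond, and C5-O9 rises to a double bond. Count the reacting atoms and you find a ring of six: H8, C8, C1, C5, O9, H9.

How did the forecaster reason toward a barrier? The forecaster reasoned that opening the small ring and making two new double bonds would pay back part of the cost of the three broken bonds. It thought that loss of dihydrogen from saturated positions should be demanding all the same. The forecaster argued that the two hydrogens would have to approach each other while still bound to their heavy atoms. It expected the ring oxygen next to C1 and the hydroxyl oxygen to help the electronic reorganisation. The forecaster concluded that the barrier should stand above those of simple pericyclic rearrangements and below that of a bond homolysis.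

And the geometry? The forecaster thought that the methyl hydrogen would be the hardest to activate, so that C8-H8 should be appreciably stretched. It expected the new H8-H9 bond to be substantial but still longer than in dihydrogen itself. The forecaster judged that making and breaking would both be advanced and neither complete, and it guessed a central transition state.

Now the calculation.

The saddle point and the energies at ωB97X-D3/def2-TZVP are those of the data set of Grambow, Pattanaik and Green: electronic energies in the gas phase, each side as the set optimised it, the molecules of a side together as one complex. The set checked that the motion of the imaginary mode fits the bonds that change and reports no path followed down from the saddle point. Bond orders (Wiberg, IAO basis) and IAO charges are ours, at B3LYP-D3(BJ)/def2-SVP on the set's geometries, as is any energy named at that level.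

What does the saddle point look like? Take the methyl carbon-hydrogen bond: the calculation gives a C8-H8 distance of 1.09 Å in the reactant, and then a C8-H8 distance of 1.58 Å at the transition state. For the hydroxyl group it gives an O9-H9 distance of 0.96 Å in the reactant and an O9-H9 distance of 1.40 Å at the transition state. The ring bond shows a C1-C5 distance of 1.55 Å in the reactant and a C1-C5 distance of 2.03 Å at the transition state. Between the two hydrogens the calculation finds an H8-H9 distance of 0.86 Å, to be set beside an H8-H9 distance of 0.75 Å in the products' complex.

How far has each bond come in bond order? On the methyl and the hydroxyl group: C8-H8 stands at 68% of its change in bond order at the transition state, and O9-H9 stands at 67% of its change in bond order. C8-H8 and O9-H9 are about equally far along at the transition state. On the ring bond and the new bond: C1-C5 stands at 58% of its change in bond order at the transition state, and H8-H9 stands at 58% of its change in bond order. As an overall figure, on average the four forming and breaking bonds stand at 63% of their change in bond order. The calculation also gives a synchronicity of 0.95 at the transition state and a single imaginary frequency of 1330i cm-1.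

How high is the climb? The calculation gives a barrier above the reactant that comes to 80.3 kcal/mol. For the step as a whole it gives a reaction energy of 27.6 kcal/mol. For the way back it gives a reverse barrier of 52.7 kcal/mol above the products' complex.

Now go through the verdicts one by one. On the bond between the two hydrogens: the blind forecast of 0.95 Å for H8-H9 at the transition state is 0.09 Å longer than the calculated value and counts as a hit. On the methyl carbon-hydrogen bond: the forecast of 1.45 Å for C8-H8 is 0.13 Å shorter than the calculated value and counts as a hit. On the position of the saddle point: the blind forecast that the transition state would be central does not hold: the transition state is late. On the height: the blind forecast of 58.0 kcal/mol for the barrier lies 22.3 kcal/mol under the calculated value.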